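What happens to the atoms in `COC[C@@H:6]1[C:5](=O)[C:2](C)=[C:4]1C>>COC/[CH:6]=[C:4](/C)[C:2](C)=[C:5]=O`?

One bond has to break, C5-C6, and no pair of atoms that was apart in the reactant ends up bonded. The step drawn here, read from left to right, is an electrocyclic ring opening of a cyclobutenone to a vinylketene.

Start on the left: `COC[C@@H:6]1[C:5](=O)[C:2](C)=[C:4]1C` is a four-membered ring made of C6, C5, C2 and C4. C5 is the ketone carbon, with its oxygen double-bonded to it. C2 and C4 are joined by the ring's double bond, and each carries a methyl group. C6 bears one hydrogen and a methoxymethyl group, and it is bonded to both C4 and C5.

On the right, `COC/[CH:6]=[C:4](/C)[C:2](C)=[C:5]=O` is an open chain running C6, C4, C2, C5, ending in the oxygen on C5. C2-C4 drops to a single bond. C4-C6 rises to a double bond, drawn with the methoxymethyl group on C6 across from the methyl group on C4. C5-C2 rises to a double bond, and C5 now stands between two double bonds, one to C2 and one to oxygen. C6, a stereocentre on the left, is a doubly bonded carbon on the right, with its hydrogen and methoxymethyl group.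

A reaction energy is the difference between the reactant and the product, each at its lowest located minimum; both levels are run on one set of geometries, from B3LYP-D3(BJ)/def2-SVP; electronic energies in the gas phase are used throughout. For this step the calculation gives a reaction energy of 5.3 kcal/mol at B3LYP-D3(BJ)/def2-SVP and of 6.9 kcal/mol at ωB97M-V/def2-TZVP: the reaction energy shifts by +1.6 kcal/mol. Among the 919 steps counted for this class, the shift has its median at +2.6 kcal/mol; +1.2 kcal/mol to +4.1 kcal/mol holds eight of ten; among those counted, this step lies inside that span. On a further step of the class, the reaction energy at ωB97M-V/def2-TZVP is estimated as the one at B3LYP-D3(BJ)/def2-SVP plus 2.6 kcal/mol, usually to within 1.5 kcal/mol (how far that span reaches from its median); the margin is on the shift between the two levels alone, not on how accurate either level is. Applied to this step, the rule turns 5.3 kcal/mol into 7.9 kcal/mol (plus 2.6 kcal/mol); the value computed at ωB97M-V/def2-TZVP is 6.9 kcal/mol; the difference, 1.0 kcal/mol, is inside the margin.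

How often such an estimate holds was counted on some computed cases of the class; for further cases it may hold less often.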